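`C1CC1/[CH:2]=[CH:9]/[CH:5]=[CH2:3].O=C[C:7](F)=[CH2:6]`

Question: for four dienes that differ in the group on C2 and meet the same fluorinated aldehyde, how high is the barrier of the ring closure, and which other quantities change from member to member beside it?

Six reacting atoms form the ring in which the bonds change: C2, C9, C5 and C3 of the diene `C1CC1/[CH:2]=[CH:9]/[CH:5]=[CH2:3]`, and C6 and C7 of `O=C[C:7](F)=[CH2:6]`. For the cyclopropyl member the whole reaction is drawn as `C1CC1/[CH:2]=[CH:9]/[CH:5]=[CH2:3].O=C[C:7](F)=[CH2:6]>>O=C[C@:7]1(F)[CH2:3][CH:5]=[CH:9][C@@H:2](C2CC2)[CH2:6]1`. Two new bonds arise: C3-C7 forms and C2-C6 forms. As drawn, C5-C9 rises to a double bond, C3-C5 drops to a single bond, C9-C2 drops to a single bond and C7-C6 drops to a single bond. Every member shares this scheme, with fluorine and the formyl group on C7 and a methylene end at C6.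

What differs sits on C2, an atom of the reacting ring. The other three dienes are `[CH2:3]=[CH:5]/[CH:9]=[CH:2]/c1ccco1`, `[CH2:3]=[CH:5]/[CH:9]=[CH:2]/COC` and `[CH2:3]=[CH:5]/[CH:9]=[CH:2]/OC(C)=O`. In the cyclopropyl and 2-furyl members, a ring carbon is bonded directly to C2. In the methoxymethyl member, an open-chain methylene carbon stands on C2, and an oxygen is bonded to that carbon. In the acetoxy member, an oxygen is itself bonded to C2. Three members are attached through carbon and one through oxygen.

How high are the barriers? Here the level is ωB97M-V/def2-TZVP//B3LYP-D3(BJ)/def2-SVP in the gas phase, energies are told in electronic energy and a barrier is measured from the separated molecules, save where something else is named. In the calculation, in rising order of the barrier in electronic energy above the separated molecules at ωB97M-V/def2-TZVP//B3LYP-D3(BJ)/def2-SVP in the gas phase: the methoxymethyl member, 16.3 kcal/mol, and the acetoxy member, 16.9 kcal/mol, and the cyclopropyl member, 17.3 kcal/mol, about the same; the 2-furyl member, 18.6 kcal/mol. The spread comes to a range of 2.3 kcal/mol between the lowest and the highest value of the barrier in electronic energy above the separated molecules at ωB97M-V/def2-TZVP//B3LYP-D3(BJ)/def2-SVP in the gas phase in the series. Its counterpart is a range of 4.4 kcal/mol between the lowest and the highest value of the barrier in electronic energy above the separated molecules at B3LYP-D3(BJ)/def2-SVP in the gas phase in the series.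

What of the reaction energy? Closing the ring to `O=C[C@]1(F)CC=C[C@@H](C2CC2)C1` gives a reaction energy of -46.9 kcal/mol in electronic energy between the separate, relaxed molecules of the two sides at ωB97M-V/def2-TZVP//B3LYP-D3(BJ)/def2-SVP in the gas phase for the cyclopropyl member. For `O=C[C@@]1(F)CC=C[C@H](c2ccco2)C1` the computed value is a reaction energy of -43.4 kcal/mol in electronic energy between the separate, relaxed molecules of the two sides at ωB97M-V/def2-TZVP//B3LYP-D3(BJ)/def2-SVP in the gas phase for the 2-furyl member. The product `COC[C@H]1C=CC[C@](F)(C=O)C1` comes with a reaction energy of -48.2 kcal/mol in electronic energy between the separate, relaxed molecules of the two sides at ωB97M-V/def2-TZVP//B3LYP-D3(BJ)/def2-SVP in the gas phase for the methoxymethyl member. And `CC(=O)O[C@H]1C=CC[C@](F)(C=O)C1` carries a reaction energy of -47.6 kcal/mol in electronic energy between the separate, relaxed molecules of the two sides at ωB97M-V/def2-TZVP//B3LYP-D3(BJ)/def2-SVP in the gas phase for the acetoxy member.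

How far have the new bonds come at the saddle point? Bond orders are Wiberg bond orders in the IAO basis and charges are IAO charges, at B3LYP-D3(BJ)/def2-SVP. In the optimised structures, in rising order of the length of C3-C7 at the transition state: the 2-furyl member, 2.31 Å; the acetoxy member, 2.40 Å, and the cyclopropyl member, 2.41 Å, about the same; the methoxymethyl member, 2.50 Å. The other new bond appears with a C2-C6 distance of 2.07 Å at the transition state of the methoxymethyl member, a C2-C6 distance of 2.10 Å at the transition state of the acetoxy member and a C2-C6 distance of 2.10 Å at the transition state of the cyclopropyl member. Alongside these stands a C2-C6 distance of 2.15 Å at the transition state of the 2-furyl member. At the transition state of the methoxymethyl member, C2-C6 is further along than C3-C7. Likewise, C2-C6 is further along than C3-C7 at the transition state of the cyclopropyl member, and C2-C6 is further along than C3-C7 at the transition state of the acetoxy member. The transition state is early in all four members.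

What charge does the atom bearing the group carry at the saddle point? The calculation has C2 with a charge of 0.08 e at the transition state of the acetoxy member and C2 with a charge of -0.08 e at the transition state of the cyclopropyl member. The remaining two members show C2 with a charge of -0.09 e at the transition state of the methoxymethyl member and C2 with a charge of -0.11 e at the transition state of the 2-furyl member.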